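`C/[N:2]=[N+:1](\C)[N-:6]c1ccc(F)cc1.Cl[C:4]#[CH:8]`

You have two bonds to make in this step, N2-C4 and N6-C8, and you can read them off the reaction as drawn: `C/[N:2]=[N+:1](\C)[N-:6]c1ccc(F)cc1.Cl[C:4]#[CH:8]>>C[N:2]1[N:1](C)[N:6](c2ccc(F)cc2)[CH:8]=[C:4]1Cl`. As drawn, from left to right, this step is a 1,3-dipolar cycloaddition of an azimine to an alkyne. And what do you have to break? No bond is lost outright, and no atom leaves either molecule. N2-N1 drops to a single bond, and C4-C8, a triple bond on the left, stands as a double bond on the right.

What are the two molecules on the left? The first is `C/[N:2]=[N+:1](\C)[N-:6]c1ccc(F)cc1`, a chain of three nitrogens with N1 in the middle. N2 carries a methyl group and is double-bonded to N1, which carries a second methyl group and a positive formal charge. N6 carries the negative formal charge and a para-fluorophenyl group. The second molecule is `[CH:8]#[C:4]Cl`, whose two alkyne carbons are C4, bearing chlorine, and C8, bearing hydrogen.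

What do you get on the right? The product is `C[N:2]1[C:4](Cl)=[CH:8][N:6](c2ccc(F)cc2)[N:1]1C`, a five-membered ring of N2, N1, N6, C8 and C4, with no formal charges left. Which end of the alkyne meets which end of the nitrogen chain? C4, the carbon with the chlorine, is bonded to N2, the nitrogen with the methyl group. C8, the carbon with the hydrogen, is bonded to N6, the nitrogen with the aryl ring.

Electronic energies in the gas phase are used throughout; reaction energies are differences between the separate, relaxed molecules of the two sides; one set of geometries, optimised at B3LYP-D3(BJ)/def2-SVP, serves both levels. At B3LYP/def2-SVP this step's reaction energy is -52.5 kcal/mol; at B3LYP-D3(BJ)/def2-SVP it is -60.3 kcal/mol; that is a shift of -7.8 kcal/mol. For this class (413 counted steps), the same change of level shifts the reaction energy by -8.1 kcal/mol in the median, by -9.8 kcal/mol to -6.8 kcal/mol in eight of ten; this step is among those counted and lies inside that span. On a further step of the class, take 8.1 kcal/mol off its reaction energy at B3LYP/def2-SVP to estimate the one at B3LYP-D3(BJ)/def2-SVP; 1.7 kcal/mol is the margin, that span's farthest reach from its median; it is the shift's spread that the margin measures: how near either level comes to the true value is another matter. Applied to this step, the rule turns -52.5 kcal/mol into -60.6 kcal/mol (less 8.1 kcal/mol); the calculation at B3LYP-D3(BJ)/def2-SVP has -60.3 kcal/mol; the difference, 0.3 kcal/mol, is inside the margin.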